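Two bonds have to be made and none has to be broken in `[CH:8]#[N+:6][S-:4].C[CH:3]=[CH2:9]>>C[C@H:3]1[CH:8]=[N:6][S:4][CH2:9]1`: C8-C3 forms, S4-C9 forms, C8-N6 drops to a double bond, and C3-C9 drops to a single bond.

What does the first partner bring to these changes? It is a chain of three atoms. C8 carries one hydrogen and a triple bond to N6, and N6 carries a single bond to S4. As drawn, N6 bears a formal positive charge and S4 a formal negative charge. C8 and S4 are the two ends of the chain, with N6 between them.

What does the second partner bring? It is propene, and C3 and C9 are the two ends of its double bond. C3 bears the methyl group and one hydrogen, and C9 is the methylene end.

Which end meets which? In the reaction as drawn, C8 meets C3, the carbon with the methyl group, and S4 meets C9, the methylene end. The methyl group therefore stands on the ring carbon next to C8.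

What does the product look like? A five-membered ring closes, and going around it one meets C3, C8, N6, S4 and C9. The ring keeps one double bond, between C8 and N6. S4 is a neutral sulfur with two single bonds, one to N6 and one to C9. The formal charges on N6 and S4 are gone in the drawn product. C3 carries the methyl group, a hydrogen, C8 and C9, and it is drawn with one definite configuration.

How high is the barrier to this ring closure?

Energies are electronic, at B3LYP-D3(BJ)/def2-SVP; the barrier is counted from the complex of the two partners; each number in a solvent rests on single points at the gas-phase geometries and is set against the gas phase; 0.5 kcal/mol or less counts as about the same.

For the closure of the ring, the calculation finds a barrier of 10.2 kcal/mol in the gas phase.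

The conductor-like model raises the barrier by 1.6 kcal/mol in acetonitrile and raises it by 0.9 kcal/mol in toluene.

SMD raises the barrier by 1.5 kcal/mol in acetonitrile and raises it by 0.9 kcal/mol in toluene.

Which of the two continuum models is used, the conductor-like one or SMD, moves the barrier by no more than 0.5 kcal/mol for either solvent.

By charge is meant the IAO charge.

The labelled atoms are C8, N6 and S4 of the three-atom chain and C3 and C9 of the double bond, and at them C8-C3 forms, S4-C9 forms, C8-N6 drops to a double bond and C3-C9 drops to a single bond.

The labelled atoms bear about as much charge, whatever its sign, at the transition state as at the reactant end of the path.

Take 100 steps computed alike whose labelled atoms bear about as much charge, signs aside, at the transition state: acetonitrile in the conductor-like model lowers the barrier in 51 of them, leaves it about the same in 33 and raises it in 16; this step is among the 16 with the higher barrier; in SMD acetonitrile raises this step's barrier.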